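Here, class, is what the forecaster saw: `N#C[C:8]1=[C:1](C#N)[C@H:11]2[CH2:7][CH2:6][C@@H:4]1[CH:9]=[C:5]2C(=O)C(F)(F)F>>N#C[c:8]1[c:1](C#N)[cH:11][c:5](C(=O)C(F)(F)F)[cH:9][cH:4]1.[CH2:7]=[CH2:6]`. What came to its mind first? The forecaster thought of the benzene ring that would be left behind.

Now read the left side with me, as you would at the board. C8 and C1 are joined by a double bond, and each of them carries a cyano group. C9 and C5 are joined by a double bond too, and C5 carries the trifluoroacetyl group. C11 and C4 are the bridgeheads. Each of them holds one end of both of those alkene units, and a third bridge runs between them through C7 and C6. Which bonds must go? C11-C7 and C4-C6 break, and C6 and C7 leave as `C=C`.

The step drawn here, read from left to right, is a retro-Diels-Alder loss of an alkene from a bicyclooctadiene to an arene.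

What would you reason from the drawing alone? The forecaster reasoned that forming the benzene ring would give a large driving force. It reasoned that the step would be strongly exothermic, and it concluded that the transition state should be early. It thought that such a transition state would leave both breaking bonds stretched only in part, and it guessed a length for each. The forecaster expected the cyano groups on C8 and C1 and the trifluoroacetyl group on C5 to conjugate with the forming ring. It reasoned that this conjugation would bring the barrier down, and it guessed a figure for that barrier too.

So let us go through the calculation, one question at a time. Begin with the two breaking bonds, which start from a C11-C7 distance of 1.57 Å at the reactant end of the path and a C4-C6 distance of 1.57 Å. What lies at the top of the path? The calculation locates a saddle point with a single imaginary frequency of 514i cm-1. The optimised structure there has a C11-C7 distance of 2.08 Å at the transition state. The forecast of 2.20 Å for C11-C7 is 0.12 Å longer than the calculated value and counts as a hit. Now look at the other breaking bond, which stands at a C4-C6 distance of 2.18 Å. The forecast of 2.24 Å for C4-C6 is 0.06 Å longer than the calculated value and counts as a hit.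

You can also watch the motion along the path at this point. Of the stretching of the two breaking bonds in the imaginary mode, C11-C7 makes up 55%. Of the stretching of the two breaking bonds in the imaginary mode, C4-C6 makes up 45%.

Lengths are one measure, and bond orders are the next; here the bond orders are of Wiberg's kind, in the IAO basis and the charges are IAO charges, at B3LYP-D3(BJ)/def2-SVP. The two breaking bonds stand at C11-C7 with a bond order of 0.47 at the transition state and C4-C6 with a bond order of 0.41. What about the departing pair of carbons? You find C6-C7 with a bond order of 1.45. Around the ring, the calculation has C11-C1 with a bond order of 1.18, C11-C5 with a bond order of 1.16 and C8-C4 with a bond order of 1.19. The remaining ring bonds in the list come to C4-C9 with a bond order of 1.24, C1-C8 with a bond order of 1.46 and C9-C5 with a bond order of 1.54.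

How far along the path does that put the saddle point? C11-C7 has made 51% of its change in bond order, and C4-C6 has made 57% of its change in bond order. These bond orders go with a synchronicity of 0.95 at the transition state. On average the two breaking bonds stand at 54% of their change in bond order at the transition state. The blind forecast that the transition state would be early does not hold: the saddle point is central. The path runs in one stage.

That leaves the energies, and you need their convention in front of you. Unless something else is named, an energy here is an electronic energy at ωB97M-V/def2-TZVP on geometries from B3LYP-D3(BJ)/def2-SVP in the gas phase, and a barrier is counted from the minimum at the reactant end of the path. What separates the two ends of the path? The calculation gives a 6.7 kcal/mol reaction energy in electronic energy between the minima at the two ends of the path at ωB97M-V/def2-TZVP//B3LYP-D3(BJ)/def2-SVP in the gas phase. The blind forecast that the step would be strongly exothermic does not hold at this level: it runs uphill between those minima. And how high is the climb to the saddle point? It comes out as a barrier of 37.0 kcal/mol in electronic energy above the minimum at the reactant end of the path at ωB97M-V/def2-TZVP//B3LYP-D3(BJ)/def2-SVP in the gas phase. The blind forecast of 32.0 kcal/mol for the barrier in electronic energy above the minimum at the reactant end of the path at ωB97M-V/def2-TZVP//B3LYP-D3(BJ)/def2-SVP in the gas phase lies 5.0 kcal/mol under the calculated value.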